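How high is the barrier of this step, and what do we mean by "the barrier" when one saddle point can carry several numbers?

Good question; start with the drawing, `N#C[C:5]1=[C:9](C#N)[C@@H:1]2[CH2:2][CH2:6][C@H:7]1[CH:4]=[C:11]2C1CC1>>N#C[c:5]1[c:9](C#N)[cH:1][c:11](C2CC2)[cH:4][cH:7]1.[CH2:2]=[CH2:6]`. The bridgehead carbons C1 and C7 each carry one hydrogen. C1 is bonded to C2, C9 and C11, and C7 is bonded to C6, C5 and C4. A cyano group sits on C5 and another on C9, and these two carbons share a double bond. The cyclopropyl group sits on C11, which is joined to C1 and shares a double bond with C4. C2 and C6 are the methylene carbons of the saturated bridge. C1-C2 breaks and C7-C6 breaks. C6-C2 rises to a double bond, which gives the ethylene `C=C`. The remaining ring carbons end up in the arene `N#Cc1ccc(C2CC2)cc1C#N`.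

As drawn, from left to right, this step is a retro-Diels-Alder loss of an alkene from a bicyclooctadiene to an arene.

What would one expect from the structures alone? The forecaster reasoned that the two cyano groups would lower the barrier by taking up electron density from the developing ring. It reasoned that the cyclopropyl group would help a little too. Release of the rigid framework should help as well. The forecaster argued that the breaking bonds would still have to stretch a long way before the new ring brought any gain. For the whole step the forecaster expected the new cyano-bearing ring and the freed framework to outweigh the cost of trading two single bonds for two new pi bonds. The forecaster concluded that the step should run downhill.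

Now the height itself needs a convention. The level is ωB97M-V/def2-TZVP//B3LYP-D3(BJ)/def2-SVP in the gas phase and the energies are given in electronic energy, unless something else is named; a barrier is counted from the reactant at its lowest located minimum. The calculation gives a barrier in electronic energy above the reactant at its lowest located minimum at ωB97M-V/def2-TZVP//B3LYP-D3(BJ)/def2-SVP in the gas phase that comes to 37.6 kcal/mol. The blind forecast of 38.0 kcal/mol for the barrier in electronic energy above the reactant at its lowest located minimum at ωB97M-V/def2-TZVP//B3LYP-D3(BJ)/def2-SVP in the gas phase was 0.4 kcal/mol too high, which counts as a hit.

The reactant end of the path is a minimum too, and it is a starting point of its own. From there the saddle point shows a barrier in electronic energy above the minimum at the reactant end of the path at ωB97M-V/def2-TZVP//B3LYP-D3(BJ)/def2-SVP in the gas phase that comes to 36.9 kcal/mol.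

Next, hold the structures fixed and change only the method. Keeping the structures of the saddle point and of the minima on both sides as B3LYP-D3(BJ)/def2-SVP gave them, the barrier in electronic energy above the reactant at its lowest located minimum in the gas phase is 31.7 kcal/mol at B3LYP-D3(BJ)/def2-SVP, 29.1 kcal/mol at B3LYP-D3(BJ)/def2-TZVP, 36.8 kcal/mol at M06-2X/6-31G(d) and 37.6 kcal/mol at ωB97M-V/def2-TZVP. Each shift can also be read on its own. In electronic energy in the gas phase, the change from B3LYP-D3(BJ)/def2-SVP to B3LYP-D3(BJ)/def2-TZVP//B3LYP-D3(BJ)/def2-SVP lowers the barrier, counted from the reactant at its lowest located minimum, by 2.6 kcal/mol. In electronic energy in the gas phase, the change from B3LYP-D3(BJ)/def2-SVP to M06-2X/6-31G(d)//B3LYP-D3(BJ)/def2-SVP raises the barrier, counted from the reactant at its lowest located minimum, by 5.1 kcal/mol.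

Last come the continuum models of a solvent. Going from the gas phase to a conductor-like polarizable continuum model of acetonitrile at B3LYP-D3(BJ)/def2-SVP, in electronic energy, lowers the barrier, counted from the reactant at its lowest located minimum, by 1.2 kcal/mol, and going from the gas phase to the SMD (solvation model based on density) continuum model of acetonitrile at B3LYP-D3(BJ)/def2-SVP, in electronic energy, moves the barrier, counted from the reactant at its lowest located minimum, by 0.4 kcal/mol, which counts as about the same. The second solvent gets the same treatment. Going from the gas phase to a conductor-like polarizable continuum model of toluene at B3LYP-D3(BJ)/def2-SVP, in electronic energy, moves the barrier, counted from the reactant at its lowest located minimum, by 0.6 kcal/mol, which counts as about the same, and going from the gas phase to the SMD (solvation model based on density) continuum model of toluene at B3LYP-D3(BJ)/def2-SVP, in electronic energy, moves the barrier, counted from the reactant at its lowest located minimum, by 0.3 kcal/mol, which counts as about the same.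

Where does the step lead? The path ends with a reaction energy of 2.7 kcal/mol in electronic energy between the minima at the two ends of the path at ωB97M-V/def2-TZVP//B3LYP-D3(BJ)/def2-SVP in the gas phase. The same two ends show a reaction energy of -0.9 kcal/mol in electronic energy between the minima at the two ends of the path at B3LYP-D3(BJ)/def2-SVP in the gas phase. The full separation shows a reaction energy of 6.5 kcal/mol in electronic energy between the separate, relaxed molecules of the two sides at ωB97M-V/def2-TZVP//B3LYP-D3(BJ)/def2-SVP in the gas phase. The blind forecast of -19.0 kcal/mol for the reaction energy in electronic energy between the separate, relaxed molecules of the two sides at ωB97M-V/def2-TZVP//B3LYP-D3(BJ)/def2-SVP in the gas phase was 25.5 kcal/mol too low.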